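Two bonds have to be made in `CC(=O)[N-:5]/[N+:9](C)=[N:6]/C(F)F.C[CH:2]=[CH2:1]>>CC(=O)[N:5]1[N:9](C)[N:6](C(F)F)[C@@H:2](C)[CH2:1]1`, and they are N6-C2 and N5-C1. Nothing is drawn as breaking outright. C2-C1 drops to a single bond, N6-N9 drops to a single bond as well, and each of these atom pairs stays joined.

As drawn, from left to right, this step is a 1,3-dipolar cycloaddition of an azimine to an alkene.

Take nothing on trust and read the atoms one by one. There are three nitrogens in a row, N5, N9 and N6, with N9 as the middle atom. N5 carries the acetyl group and the formal negative charge. N9 carries a methyl group and the formal positive charge. N6 carries the difluoromethyl group and is drawn doubly bonded to N9. In the alkene, C2 bears the methyl group and C1 is the methylene end. The drawing joins N6 to C2 and N5 to C1. The ends of the nitrogen chain are the atoms that take on carbon. The acetyl group stays on N5, the difluoromethyl group stays on N6, and N9 keeps its methyl group. The three nitrogens and the two carbons close a ring of five atoms. In that ring every nitrogen is drawn neutral, and C2 is a stereocentre.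

Numbers have to come from the calculation. Throughout, energies are given in electronic energy at B3LYP-D3(BJ)/def2-SVP in the gas phase and a barrier is counted from the complex of the two partners, unless something else is named, and by bond order is meant the Wiberg bond order in the IAO basis. The transition state computed for this step is the endo one.

The path runs in one stage. Where does the transition state lie? The transition state comes at 54% of the stretch of the path in which the bonds change.

Inspect N6-C2 and N5-C1 at that saddle point. Once 54% of the stretch of the path in which the bonds change lies behind, the electronic energy at B3LYP-D3(BJ)/def2-SVP in the gas phase has come to 13.3 kcal/mol above the complex of the two partners; N6-C2 measures 2.20 Å (bond order 0.34), N5-C1 measures 2.09 Å (0.38).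

How high is the barrier at each of two levels? The calculation arrives at a barrier that comes to 13.3 kcal/mol in electronic energy above the complex of the two partners at B3LYP-D3(BJ)/def2-SVP in the gas phase. Beside it stands a barrier that comes to 18.3 kcal/mol in electronic energy above the complex of the two partners at ωB97M-V/def2-TZVP//B3LYP-D3(BJ)/def2-SVP in the gas phase.

How far have the forming bonds gone in their change of bond order at that saddle point? At the transition state the two forming bonds stand, on average, at 37% of their change in bond order; under 40% counts as early and over 60% as late, so it is early; the per cent of the stretch measures something else, the place on the way.

Where do N6-C2 and N5-C1 stand further along the path? Once 97% of the stretch of the path in which the bonds change lies behind, the electronic energy at B3LYP-D3(BJ)/def2-SVP in the gas phase has come to 20.1 kcal/mol below the complex of the two partners; N6-C2 measures 1.65 Å (bond order 0.87), N5-C1 measures 1.55 Å (0.93).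

From the point at 97% of that stretch the energy has 21.2 kcal/mol yet to fall to the minimum at the product end of the path. The step as a whole carries a reaction energy that comes to -41.3 kcal/mol in electronic energy between the minima at the two ends of the path at B3LYP-D3(BJ)/def2-SVP in the gas phase.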